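`[CH3:1][OH:5].C/[N:6]=[CH:4]/CC(F)(F)F>>[CH2:1]=[O:5].C[NH:6][CH2:4]CC(F)(F)F`

`[CH3:1][OH:5].CC(C)(C)C/[CH:4]=[N:6]/C>>[CH2:1]=[O:5].CC(C)(C)C[CH2:4][NH:6]C`

The two reactions shown share their class: either one, taken from left to right as drawn, is an uncatalysed transfer of two hydrogens from an alcohol to an imine.

The trifluoromethyl member and the tert-butyl member share their reacting atoms. On the left-hand side of each stands methanol, with carbon C1 bearing H1 and oxygen O5 bearing H5, beside an imine whose double bond joins C4 to N6. N6 carries a methyl group, and C4 carries one hydrogen and a methylene carbon. On the right-hand side of each stand formaldehyde, made up of C1 and O5, and a secondary amine that contains C4 and N6. The right-hand side has two bonds that the left-hand side lacks: H1-C4 forms and H5-N6 forms. Two bonds of the left-hand side are gone: H1-C1 breaks and O5-H5 breaks. C1-O5 rises to a double bond, and C4-N6 drops to a single bond. The one group that is changed is the substituent on the methylene carbon attached to C4: a trifluoromethyl group in the trifluoromethyl member, a tert-butyl group in the tert-butyl member. This group stands on no atom whose bonds change and next to none: the methylene carbon lies between it and C4, and N6 lies one atom beyond C4. On the right-hand side it occupies that same position, on the chain of the amine.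

The four numbers rest on the structures optimised at B3LYP-D3(BJ)/def2-SVP; which member has the lower, that is the more negative, reaction energy is said only for differences above 1.0 kcal/mol; a reaction energy is, for both members, the difference between the separate, relaxed molecules of the two sides, left-hand side subtracted from right-hand side; only the level changes; the reaction energies stay electronic and in the gas phase.

The trifluoromethyl member has a reaction energy of -1.6 kcal/mol at B3LYP/def2-SVP, the tert-butyl member one of 1.2 kcal/mol; the trifluoromethyl member's reaction energy is the lower of the two, by 2.8 kcal/mol.

At B3LYP-D3(BJ)/def2-SVP, -2.7 kcal/mol is computed as the reaction energy of the trifluoromethyl member, 0.0 kcal/mol as that of the tert-butyl member; the difference comes to 2.7 kcal/mol, and the lower value belongs to the trifluoromethyl member.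

Run the tert-butyl member's reaction forwards and the trifluoromethyl member's backwards, on paper: the energy of that exchange is the tert-butyl member's reaction energy less the trifluoromethyl member's.

As the level changes, the trifluoromethyl member's reaction energy shifts by -1.1 kcal/mol, the tert-butyl member's by -1.2 kcal/mol; that takes the difference from +2.8 kcal/mol to +2.7 kcal/mol: a change of 0.1 kcal/mol.

For 169 counted pairs from 157 reactions of the class, one reaction energy shifts by 0.5 kcal/mol and a pair's difference by 0.2 kcal/mol (median sizes); in eight pairs out of ten the difference changes by 0.6 kcal/mol at most; 117 pairs can be ranked at B3LYP/def2-SVP, and at B3LYP-D3(BJ)/def2-SVP the ranking is unchanged in 109, reversed in none and lost, as too close, in 8; this pair is one of the pairs counted for the class.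

For one more pair from the class, the difference at B3LYP/def2-SVP serves as the estimate at B3LYP-D3(BJ)/def2-SVP, to within 0.6 kcal/mol eight times out of ten; of the 117 ranked pairs the ranking survives in 109; a difference changes by 0.2 kcal/mol in the median, a reaction energy on its own shifts by 0.5 kcal/mol: at least twice as much; the counts compare one setting with the other and give no verdict on either level.

This pair: a change of 0.1 kcal/mol in the difference, within the 0.6 kcal/mol that covers eight pairs in ten; and the trifluoromethyl member keeps the lower reaction energy from B3LYP/def2-SVP to B3LYP-D3(BJ)/def2-SVP.

How often such an estimate holds was counted on some computed cases of the class; for further cases it may hold less often.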